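The forecaster had the two structures, the bonds that change, the level and the medium in front of it, and it saw no number from the calculation, neither an energy nor a length.

The step as drawn is `COC/[C:7]([CH3:8])=[CH:6]/[C:3](C)=[O:1]>>COC[C:7](=[CH2:8])/[CH:6]=[C:3](/C)[OH:1]`.

The step drawn here, read from left to right, is a [1,5] sigmatropic shift of hydrogen from a methyl group, cis to the carbonyl group, to the oxygen of an enone or enal, giving a dienol.

Read off the structures, the chain runs from the methyl carbon C8 through C7 and C6 to C3 and on to the carbonyl oxygen O1. C7 also carries the methoxymethyl group, and C3 carries a methyl group. Both of these groups keep all their bonds. H8 moves from C8 to O1, so the H8-C8 bond breaks and the H8-O1 bond forms. Along the chain the double bonds shift: C7-C6 drops to a single bond, C6-C3 rises to a double bond, C8-C7 rises to a double bond and C3-O1 drops to a single bond. The product carries a hydroxyl group on C3 and a terminal methylene at C8.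

The forecaster reasoned that the dienol would be the less stable tautomer of the enone, so the step should cost energy overall. It reasoned that a carbonyl group would be worth more than the extra carbon-carbon double bond. The forecaster pictured the hydrogen moving across a cyclic array in the same motion that shifts the double bonds. The forecaster thought the main cost would lie in H8-C8, which would have to stretch a long way while the oxygen had only begun to take up the hydrogen. It also expected a cost from bringing C8 and O1 close enough to share the hydrogen, with some conjugation twisted away. The forecaster judged the methoxymethyl group and the methyl group on C3 to be spectators. It allowed the conjugated enone only a small help, through a slightly more acidic hydrogen on C8. The forecaster concluded that these costs would come to one firm figure for the barrier. The forecaster reasoned that an uphill step should have a late transition state, with the hydrogen already closer to O1 than to C8. It guessed one length for H8-C8 and one for H8-O1 to go with that late structure.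

Energy comes first. Unless something else is named, an energy here is an electronic energy at ωB97M-V/def2-TZVP on geometries from B3LYP-D3(BJ)/def2-SVP in the gas phase and a barrier is counted from the reactant at its lowest located minimum. For the whole step the calculation finds a reaction energy of 6.0 kcal/mol at ωB97M-V/def2-TZVP//B3LYP-D3(BJ)/def2-SVP in the gas phase, in electronic energy, between the reactant and the product, each at its lowest located minimum. The path itself carries a 29.7 kcal/mol barrier at ωB97M-V/def2-TZVP//B3LYP-D3(BJ)/def2-SVP in the gas phase, in electronic energy, above the reactant at its lowest located minimum. The blind forecast of 40.0 kcal/mol for the barrier in electronic energy above the reactant at its lowest located minimum at ωB97M-V/def2-TZVP//B3LYP-D3(BJ)/def2-SVP in the gas phase lies 10.3 kcal/mol over the calculated value.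

Next come the two bonds to the moving hydrogen. For the breaking one, the optimised structures have H8-C8 measuring 1.10 Å at the reactant end of the path and H8-C8 measuring 1.40 Å at the transition state. The forecast of 1.40 Å for H8-C8 is exactly the calculated value and counts as a hit. The forming one, on the oxygen side, shows H8-O1 measuring 0.97 Å at the product end of the path and H8-O1 measuring 1.24 Å at the transition state. The forecast of 1.25 Å for H8-O1 is 0.01 Å longer than the calculated value and counts as a hit.

That leaves the look of the transition state. The bond orders are of Wiberg's kind, in the IAO basis and the charges are IAO charges, at B3LYP-D3(BJ)/def2-SVP. The two bonds to the moving atom show an H8-C8 bond order of 0.43 at the transition state and an H8-O1 bond order of 0.42. Along the carbon chain stand a C8-C7 bond order of 1.36, a C6-C3 bond order of 1.36 and a C7-C6 bond order of 1.39. The carbonyl end of the chain has a C3-O1 bond order of 1.41. In the charges, the moving atom shows H8 with a charge of 0.16 e at the reactant end of the path and H8 with a charge of 0.27 e at the transition state. The carbon it leaves shows C8 with a charge of -0.40 e at the reactant end of the path and C8 with a charge of -0.47 e at the transition state. The oxygen that receives it shows O1 with a charge of -0.43 e at the reactant end of the path and O1 with a charge of -0.43 e at the transition state. Along the path the bonds change in one stage. H8-C8 has covered 56% of the way to its product bond order at the transition state, and H8-O1 has covered 52% of the way to its product bond order. At the transition state, H8-C8 and H8-O1 are about equally far along. The two forming and breaking bonds have made 54% of their change in bond order on average at the transition state. The blind forecast that the transition state would be late does not hold: the saddle point is central.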